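Look at what stands around the reacting atoms as drawn, and keep your eye on two hydrogens: `[CH3:4][OH:8].c1ccc(/[N:9]=[CH:3]/c2ccco2)cc1>>[CH2:4]=[O:8].c1ccc([NH:9][CH2:3]c2ccco2)cc1`. C4 is the carbon of the alcohol. It carries O8 and H4, and O8 carries H8. In the imine, C3 bears a furan ring and one hydrogen, N9 bears a phenyl ring, and C3-N9 is drawn as a double bond. As drawn, from left to right, this step is an uncatalysed transfer of two hydrogens from an alcohol to an imine.

What changes? H4-C3 and H8-N9 form, while H4-C4 and O8-H8 break. In the drawn structures C4-O8 rises to a double bond and C3-N9 drops to a single bond.

What would you make of this with no computer at hand? Here is what a forecaster expected from the structures alone. The forecaster reasoned that the alcohol would be a poor hydride donor. It reasoned that H4 would turn hydridic only once H8 had partly left O8. The forecaster expected O8-H8 to change ahead of H4-C3. It pictured both hydrogen motions inside a single saddle region, and it concluded that the path would run in one stage. The forecaster judged the step close to neutral, which would place the transition state near the middle of the path. The forecaster thought an uncatalysed transfer of this kind would be very demanding.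

Now you can follow the calculation along the path. The bond orders are of Wiberg's kind, in the IAO basis. Unless something else is named, an energy here is an electronic energy at B3LYP-D3(BJ)/def2-SVP in the gas phase, and a barrier is counted from the complex of the two partners.

Begin with the four bonds to H8 and H4: at 2% of the stretch of the path in which the bonds change the electronic energy at B3LYP-D3(BJ)/def2-SVP in the gas phase is 16.3 kcal/mol above the complex of the two partners, with H4-C3 at 1.91 Å (bond order 0.05), H8-N9 at 1.57 Å (0.17), H4-C4 at 1.10 Å (0.90), O8-H8 at 0.99 Å (0.71).

Where does the transition state lie? The transition state comes at 49% of the stretch of the path in which the bonds change. The blind forecast that the transition state would be central holds: judged by how far the bond changes have come, the transition state is central.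

How high is it? The climb comes out as a barrier of 35.9 kcal/mol in electronic energy above the complex of the two partners at B3LYP-D3(BJ)/def2-SVP in the gas phase. Beside it stands a barrier of 39.4 kcal/mol in electronic energy above the complex of the two partners at ωB97M-V/def2-TZVP//B3LYP-D3(BJ)/def2-SVP in the gas phase. The blind forecast of 39.0 kcal/mol for the barrier in electronic energy above the complex of the two partners at B3LYP-D3(BJ)/def2-SVP in the gas phase came out 3.1 kcal/mol too high.

Do the bonds change together or one after the other? Along the path H4-C3 lags behind H8-N9. Along the path H4-C4 lags behind O8-H8.

How far along the stretch do you find the midpoint of each of those first two bonds? H8-N9 reaches half of its change at 35% of the stretch of the path in which the bonds change, and H4-C3 reaches half of its change at 56% of that stretch. The blind forecast that O8-H8 would change before H4-C3 along the path stays open: the calculation does not settle it. The forecast that the path would run in one stage holds: along the path the bonds change in one stage.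

Turn now to H4-C3 and H4-C4: at 74% of the stretch of the path in which the bonds change the electronic energy at B3LYP-D3(BJ)/def2-SVP in the gas phase is 26.5 kcal/mol above the complex of the two partners, with H4-C3 at 1.17 Å (bond order 0.74), H8-N9 at 1.03 Å (0.79), H4-C4 at 1.64 Å (0.17), O8-H8 at 1.62 Å (0.10). At 74% of that stretch the path is not yet at its end: the energy there lies 18.6 kcal/mol above the minimum at the product end of the path. The calculation gives a reaction energy in electronic energy between the minima at the two ends of the path at B3LYP-D3(BJ)/def2-SVP in the gas phase that comes to 7.9 kcal/mol.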